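`C=CC[N+:3](=[CH2:5])[O-:4].COB(OC)[C:6]#[CH:8]`

C5-C8 and O4-C6 are the two bonds that have to be made, and nothing is drawn as broken outright: `C=CC[N+:3](=[CH2:5])[O-:4].COB(OC)[C:6]#[CH:8]>>C=CC[N:3]1[CH2:5][CH:8]=[C:6](B(OC)OC)[O:4]1`. As drawn, from left to right, this step is a 1,3-dipolar cycloaddition of a nitrone to an alkyne.

Read the drawing atom by atom and trust only that. On the left, N3 carries the positive charge, O4 the negative one, and N3 is double-bonded to the methylene carbon C5. In the partner, C6 and C8 are joined by a triple bond; C6 carries the boron with its two methoxy groups, and C8 carries a hydrogen. On the right, C5 is bonded to C8 and O4 to C6, and the ring N3, C5, C8, C6, O4 holds five atoms. So the boron ends up on the ring carbon that is bonded to O4. C5-N3 drops to a single bond, and C8-C6 is drawn double on the right. The chain on N3 with its terminal double bond is drawn alike on both sides. The formal charges on N3 and O4 are gone from the right-hand side. A drawing of this kind has no clock in it, though: it puts both new bonds on one page and says nothing of how they arrive, nor of what the passage costs.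

For that the calculation has to speak. The setting, unless another is named: electronic energy, B3LYP-D3(BJ)/def2-SVP, the gas phase, with a barrier measured from the complex of the two partners. Charges are IAO charges and bond orders are Wiberg bond orders in the IAO basis.

How far apart, on the climb, do C5 and C8 stand, and O4 and C6? The point at 2% of the stretch of the path in which the bonds change has an electronic energy at B3LYP-D3(BJ)/def2-SVP in the gas phase of 4.8 kcal/mol above the complex of the two partners, with 2.57 Å for C5-C8 (bond order 0.08), 2.59 Å for O4-C6 (0.05).

Where, then, does the transition state lie? The transition state comes at 32% of the stretch of the path in which the bonds change. And how much of the bond change has been done by then, on a fair count? Judged by how far the bond changes have come at the transition state, 32% on average (under 40% early, over 60% late), the transition state is early; the per cent of the stretch says where it lies on the way, which is another measure. How high is that crest? The optimised structure has a 12.5 kcal/mol barrier in electronic energy above the complex of the two partners at B3LYP-D3(BJ)/def2-SVP in the gas phase. Beside it stands a 17.0 kcal/mol barrier in electronic energy above the complex of the two partners at ωB97M-V/def2-TZVP//B3LYP-D3(BJ)/def2-SVP in the gas phase.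

Do C5-C8 and O4-C6 change together, or one after the other? Along the path O4-C6 lags behind C5-C8. Along the path the bonds change in one stage. Which of the two is further along at the crest itself? C5-C8 is further along than O4-C6 at the transition state. Where does each reach the midpoint of its change? C5-C8 reaches half of its change at 35% of the stretch of the path in which the bonds change, and O4-C6 reaches half of its change at 65% of that stretch.

And C5-C8 and O4-C6 beyond the crest: what lengths and orders do they reach? The point at 74% of the stretch of the path in which the bonds change has an electronic energy at B3LYP-D3(BJ)/def2-SVP in the gas phase of 2.4 kcal/mol below the complex of the two partners, with 1.56 Å for C5-C8 (bond order 0.92), 1.86 Å for O4-C6 (0.64). At 74% of that stretch the path is not yet at its end: the energy there lies 32.9 kcal/mol above the minimum at the product end of the path. The calculation finds a reaction energy that comes to -35.3 kcal/mol in electronic energy between the minima at the two ends of the path at B3LYP-D3(BJ)/def2-SVP in the gas phase.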